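In `CCC(=O)c1ccc(/[N:9]=[CH:5]/[C:8](C)=[N+:7]=[N-:3])cc1>>CCC(=O)c1ccc(-[n:9]2[cH:5][c:8](C)[n:7][n:3]2)cc1`, an aryl ring sits on the imine nitrogen N9, and that ring carries a propanoyl group para to N9. The imine carbon C5 bears one hydrogen. Next to it stands C8, which bears a methyl group and the diazo unit, with N7 attached to C8 and N3 at the end of the chain.

The step drawn here, read from left to right, is a ring closure of an alpha-diazoimine to a 1,2,3-triazole.

What is the molecule on the left? It is one open-chain molecule, an imine and a diazo compound in one, and its formal charges are plus on N7 and minus on N3.

What is the molecule on the right? It is one molecule too, a triazole: a five-membered ring of three nitrogens and two carbons, with the aryl ring on N9 and no formal charge anywhere in the drawing. The ring atoms are N9, C5, C8, N7 and N3.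

Which bond is new? N9-N3 forms, between the imine nitrogen and the end nitrogen of the diazo unit, and this one bond closes the ring. No connection between atoms is gone in the drawing.

Which bonds change their drawn order? In a drawing of the triazole with alternating single and double bonds, N9-C5 drops to a single bond, and so does C8-N7. In that same drawing, C5-C8 rises to a double bond.

The level is B3LYP-D3(BJ)/def2-SVP in the gas phase, for geometries and harmonic frequencies too; in this class one molecule becomes another; the two reaction energies told here are taken between the minima at the two ends of the path, as the product side's energy less the reactant side's; free energies are for ideal gases at 298.15 K, each species at 1 atm. In electronic energy the reaction energy is -20.1 kcal/mol, in free energy -16.4 kcal/mol: this step's correction comes to +3.7 kcal/mol. This correction is made of +1.2 kcal/mol in zero-point energy and thermal enthalpy and +2.5 kcal/mol in the entropy term. Over 550 computed steps of every class in which one molecule becomes another (up to 23 non-hydrogen atoms), the median correction is +0.7 kcal/mol, four in five from -1.8 kcal/mol to +3.6 kcal/mol; where no class is known, add 0.7 kcal/mol to the electronic reaction energy and keep a margin of 2.9 kcal/mol. In this one class 38 steps are counted: median correction +3.4 kcal/mol, four fifths of them between +2.9 kcal/mol and +3.9 kcal/mol; this step lies inside that range. For a further step of the class: add 3.4 kcal/mol to its electronic reaction energy to obtain the one in free energy; margin 0.5 kcal/mol, that range's farthest reach from its median; the margins told here describe the correction's spread, not the reaction energy's accuracy. On this step, by the count of molecules alone, -20.1 kcal/mol plus 0.7 kcal/mol gives -19.4 kcal/mol, 3.0 kcal/mol from the computed -16.4 kcal/mol: outside the count's margin of 2.9 kcal/mol. With the class known, -20.1 kcal/mol plus 3.4 kcal/mol comes to -16.7 kcal/mol, which leaves 0.3 kcal/mol to the computed -16.4 kcal/mol, inside the class's margin of 0.5 kcal/mol; here the class's rule comes nearer.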